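`c1ccc(C/[C:8](=[O+:6]/[O-:4])[CH2:2]c2ccccn2)nc1`

The bonds to be made and broken, H2-O4 and H2-C2, belong to this reaction: `c1ccc(C/[C:8](=[O+:6]/[O-:4])[CH2:2]c2ccccn2)nc1>>c1ccc(C/[C:8]([O:6][OH:4])=[CH:2]\c2ccccn2)nc1`. The step drawn here, read from left to right, is a 1,4-shift of a hydrogen from the syn alkyl group of a carbonyl oxide to its end oxygen. The reactant is a carbonyl oxide: C8 is double-bonded to O6, which carries the formal positive charge, and O6 is singly bonded to the end oxygen O4, which carries the formal negative charge. C8 bears two alkyl groups of the same constitution, each a methylene group joined to a pyridine ring through the ring carbon next to the ring nitrogen. One of these methylene carbons is C2, which carries H2 and a second hydrogen. As drawn, O4 stands cis to C2 across the C8-O6 double bond, and the other methylene group stands trans to O4. C2, C8, O6 and O4 make up a chain of four atoms, with H2 on C2 at one end and the formal negative charge on O4 at the other. In the step, the H2-C2 bond breaks and the H2-O4 bond forms. C2-C8 rises to a double bond, and C8-O6 drops to a single bond. The product is a hydroperoxide on a carbon-carbon double bond: O4 now bears the former H2, both oxygens are formally neutral, and C2 bears one hydrogen and its pyridine ring, drawn cis to the methylene group on C8. In this class one molecule passes through the saddle point; its barriers here are measured from the reactant at its lowest located minimum, at B3LYP-D3(BJ)/def2-SVP, on that level's own geometries and harmonic frequencies, the gas ideal at 1 atm, 298.15 K. To the electronic barrier are added the changes in zero-point energy and thermal enthalpy and the entropy term, which is minus the temperature times the change in entropy. In free energy the barrier of this step reads 12.3 kcal/mol, in electronic energy 15.4 kcal/mol: they differ by the correction, -3.1 kcal/mol. In the 52 steps counted for this class the median correction is -2.5 kcal/mol, four in five from -3.5 kcal/mol to -2.1 kcal/mol; this step's correction lies inside that range. The rule to carry over: electronic barrier less 2.5 kcal/mol gives the barrier in free energy, within 1.0 kcal/mol for at least four in five counted steps. Here: 12.9 kcal/mol with the median correction, 12.3 kcal/mol by the calculation: 0.6 kcal/mol apart, inside the margin.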